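`C[C:5]#[N+:6][CH2-:7].CC[C:2]#[C:4]C`

Two bonds have to be made, C5-C2 and C7-C4, and the drawing shows none broken: `C[C:5]#[N+:6][CH2-:7].CC[C:2]#[C:4]C>>CC[C:2]1=[C:4](C)[CH2:7][N:6]=[C:5]1C`. The step drawn here, read from left to right, is a 1,3-dipolar cycloaddition of a nitrile ylide to an alkyne.

Trust only what the drawing shows, and read it atom by atom. On the left, C5 carries a methyl group and is triply bonded to N6, which bears the positive charge. The other neighbour of N6 is the methylene end C7, which bears the negative charge. In the alkyne, C2 carries an ethyl group, C4 carries a methyl group, and a triple bond joins the two. On the right stands a ring of five atoms. Neither partner holds a ring, so this ring exists by virtue of the two new bonds. Going round it, C2 is bonded to C4, C4 to C7, C7 to N6, N6 to C5 and C5 back to C2. The labels settle who meets whom: C5 meets C2, the carbon with the ethyl group, and C7 meets C4, the carbon with the methyl group. The ethyl group stays on C2 and the methyl group on C4, and C2-C4 is drawn as a double bond, as is C5-N6. The methyl group on C5 is still there too. The drawing names the atoms that have to meet; heights and distances come only from the calculation.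

The setting, unless another is named: electronic energy, B3LYP-D3(BJ)/def2-SVP, the gas phase, with a barrier measured from the complex of the two partners. Bond orders are Wiberg bond orders in the IAO basis.

Start with the atoms that have to meet: how far apart are C5 and C2, and C7 and C4? Once 3% of the stretch of the path in which the bonds change lies behind, the electronic energy at B3LYP-D3(BJ)/def2-SVP in the gas phase has come to 11.1 kcal/mol above the complex of the two partners; C5-C2 measures 2.67 Å (bond order 0.06), C7-C4 measures 2.85 Å (0.06).

And the top of the climb, how high does it stand? The saddle point costs a 14.7 kcal/mol barrier at B3LYP-D3(BJ)/def2-SVP in the gas phase, in electronic energy, above the complex of the two partners, set beside a 16.0 kcal/mol barrier at ωB97M-V/def2-TZVP//B3LYP-D3(BJ)/def2-SVP in the gas phase, in electronic energy, above the complex of the two partners.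

Where on the way does it lie? 29% of the stretch of the path in which the bonds change lies before the transition state.

And how far have the bond changes come at that point? Judged by how far the bond changes have come at the transition state, 19% on average (under 40% early, over 60% late), the transition state is early; the per cent of the stretch says where it lies on the way, which is another measure. The path runs in one stage.

Past the transition state, what lengths and bond orders do C5-C2 and C7-C4 show? Once 75% of the stretch of the path in which the bonds change lies behind, the electronic energy at B3LYP-D3(BJ)/def2-SVP in the gas phase has come to 26.8 kcal/mol below the complex of the two partners; C5-C2 measures 1.95 Å (bond order 0.78), C7-C4 measures 1.82 Å (0.84). The path goes on beyond the point at 75% of that stretch: the energy there is still 55.9 kcal/mol above the minimum at the product end of the path. The calculation gives a reaction energy of -82.7 kcal/mol at B3LYP-D3(BJ)/def2-SVP in the gas phase, in electronic energy, between the minima at the two ends of the path.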